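In `C=[C:4]([C:8](=O)[NH2:2])/[CH:1]=[CH:5]\N>>O=[C:8]=[NH:2].C=[C:4]=[CH:1][CH2:5]N`, C5-H2 has to be made, and N2-H2 and C8-C4 have to be broken. A carbon-hydrogen bond forms, a carbon-carbon bond breaks, a hydrogen-nitrogen bond breaks, a carbon-carbon single bond becomes a double bond, a carbon-nitrogen single bond becomes a double bond and a carbon-carbon double bond becomes a single bond: this step and the other members of its class, steps that start from one molecule, taken from two public data sets and computed anew, share this pattern of bonds. The sorting looks at the changing bonds and at which of them share an atom, at nothing beyond in the molecule; the members hold up to 10 non-hydrogen atoms. The reactant `C=[C:4](/[CH:1]=[CH:5]\N)[C:8]([NH2:2])=O` is an open-chain diene of four carbons, with C4 and C1 as its inner atoms: a terminal methylene group is double-bonded to C4, and C1 is double-bonded to C5. C4 also carries a primary amide group through C8, which bears the carbonyl oxygen and N2. N2 holds two hydrogens, one of them H2. C5 carries an amino group and one hydrogen, and C4 and the amino group stand cis across C1-C5. H2 is bonded to N2 in the reactant and to C5 in the product. C8-N2 rises to a double bond, C4-C1 rises to a double bond, and C1-C5 drops to a single bond. At the saddle point, C5, H2, N2, C8, C4 and C1 form a ring of six atoms. Two molecules result. One is isocyanic acid, `[NH:2]=[C:8]=O`, in which C8 bears two double bonds, to the oxygen and to N2, and N2 bears one hydrogen. The other is the allene `C=[C:4]=[CH:1][CH2:5]N`, in which C4 bears two double bonds, to the methylene carbon and to C1, and C5 bears two hydrogens and the amino group. The two barriers are taken from the minimum at the reactant end of the path; one level serves throughout, B3LYP-D3(BJ)/def2-SVP in the gas phase, for geometries and harmonic frequencies too; in this class one molecule passes through the saddle point. Vibrations keep half a quantum each even at absolute zero: the zero-point energy; its change on the way to the saddle point goes into the barrier. A correction of -4.9 kcal/mol leads from this step's barrier of 71.9 kcal/mol in electronic energy to 67.0 kcal/mol with zero-point energy. 44 steps counted for the class: a median correction of -4.6 kcal/mol, four in five between -5.4 kcal/mol and -3.5 kcal/mol; this step's correction lies inside that range. For a further step of the class: its electronic barrier less 4.6 kcal/mol, margin 1.1 kcal/mol: enough in at least four of five counted steps. Here: 71.9 kcal/mol less 4.6 kcal/mol leaves 67.3 kcal/mol, against 67.0 kcal/mol computed: 0.3 kcal/mol apart, inside the margin.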